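What can be said about the barrier of a reaction before anything is computed for the molecule itself? One route is to read the bond changes off the drawings, to find a set of reactions with the same changes, and to take a number from that set. The case discussed in this section allows the route to be followed to its end and then held against a calculation.

The two reactants are `O[C:9](O)=[O:2]` and `C/[CH:1]=[CH:4]\N`. In the former, C9 is double-bonded to O2 and carries two hydroxyl groups. In the latter, C1 bears a methyl group, C4 bears an amino group, and a double bond joins the two carbons. The product is `C[CH:1]1[C:9](O)(O)[O:2][CH:4]1N`, a ring of four atoms as drawn. C1-C9 forms and C4-O2 forms. C4-C1 drops to a single bond, and C9-O2 drops to a single bond. At the saddle point the reacting atoms form a ring of four.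

How high is the climb in this reaction's own calculation? For what follows, energies are given in electronic energy at ωB97M-V/def2-TZVP//B3LYP-D3(BJ)/def2-SVP in the gas phase, unless something else is named, and a barrier is counted from the complex of the two partners. The computed path shows a 46.1 kcal/mol barrier in electronic energy above the complex of the two partners at ωB97M-V/def2-TZVP//B3LYP-D3(BJ)/def2-SVP in the gas phase. Between its ends lies a reaction energy of 17.9 kcal/mol in electronic energy between the minima at the two ends of the path at ωB97M-V/def2-TZVP//B3LYP-D3(BJ)/def2-SVP in the gas phase.

With that number in hand, the reference set can be introduced. What makes these reactions one class: C1-C9 and C4-O2 form, and C4-C1 and C9-O2 change their bond order; two reactant molecules; the RGD1 data set, computed anew at B3LYP-D3(BJ)/def2-SVP. Nothing else is shared by rule. The numbers of the class are counted over 40 of the reactions of this class from the RGD1 data set that we have computed anew, each with a path of our own that joins its two ends. Over this set the calculations yield a median barrier of the class of 58.0 kcal/mol in electronic energy above the complex of the two partners. The upper end of the distribution is marked by a 90th-percentile barrier of the class of 71.6 kcal/mol. What does the card say for the present case when the case itself is withheld? Here the class card's estimate of 58.7 kcal/mol for the barrier in electronic energy above the complex of the two partners at ωB97M-V/def2-TZVP//B3LYP-D3(BJ)/def2-SVP in the gas phase, made without this reaction, came out 12.6 kcal/mol too high. How reliable is such an estimate across the set? The test by omission returns a mean absolute error of 12.3 kcal/mol for the card's own estimate of the barrier in electronic energy (the median of the other members), each member left out in turn, and for 5% of the members the left-out estimate lies within two kcal/mol of the calculated barrier.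

The geometry of the saddle point can be put to the same test. For the carbon-oxygen contact the set shows a median C4-O2 length of 2.13 Å at the transition states of the class, framed by a 10th-percentile C4-O2 length of 1.93 Å and a 90th-percentile C4-O2 length of 2.36 Å. The optimised saddle point of this reaction has 1.66 Å for C1-C9 and 2.40 Å for C4-O2 at the transition state. For the carbon-carbon contact, the class card's estimate of 1.85 Å for C1-C9 at the transition state, made without this reaction, came out 0.19 Å too long. For the other contact, the class card's estimate of 2.12 Å for C4-O2 at the transition state, made without this reaction, came out 0.28 Å too short. Which of the two new bonds has come further at that point? On this matter the bond orders are of Wiberg's kind, in the IAO basis, at B3LYP-D3(BJ)/def2-SVP. By that measure, at the transition state, C1-C9 is further along than C4-O2, and this is a central transition state.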